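`O=C1CC[N+:4](=[CH2:1])[N-:6]1.FC(F)(F)[C:5]#[CH:7]>>O=C1CC[N:4]2[CH2:1][C:5](C(F)(F)F)=[CH:7][N:6]12`

`O=C1CC[N+:4](=[CH2:1])[N-:6]1.c1csc([C:5]#[CH:7])c1>>O=C1CC[N:4]2[CH2:1][C:5](c3cccs3)=[CH:7][N:6]12`

The two reactions shown share their class: either one, taken from left to right as drawn, is a 1,3-dipolar cycloaddition of an azomethine imine to an alkyne.

The trifluoromethyl member and the 2-thienyl member differ in one group, the group on C5: a carbon bearing three fluorine atoms in the trifluoromethyl member, a five-membered sulfur ring bound through the ring carbon next to sulfur in the 2-thienyl member. On the left-hand side of each reaction stand two molecules. One, the same in both members, is a five-membered ring of two adjacent nitrogen atoms, two methylene carbons and a carbonyl carbon; N4 bears a formal positive charge and a double bond to the methylene carbon C1 outside the ring, and N6, bonded to the carbonyl carbon, bears a formal negative charge. The other is a terminal alkyne, with C5 triply bonded to C7 and a hydrogen on C7. On the right-hand side stands one uncharged molecule with two five-membered rings that share N4 and N6. Two bonds form, C1-C5 and N6-C7, and close the new ring of N4, C1, C5, C7 and N6. C1-N4 drops to a single bond, and C5-C7 is a double bond on the right-hand side in place of the triple bond. The varied group stands directly on C5 on both sides, on an atom whose bonds change.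

The four numbers rest on the structures optimised in the gas phase; for both members the reaction energy is taken between the separate, relaxed molecules of the two sides, right-hand side less left-hand side; neither the kind of energy nor the level changes: each number is an electronic reaction energy at B3LYP-D3(BJ)/def2-SVP; lower means more negative or less positive, and a lower member is named only where the two differ by more than 1.0 kcal/mol. The reaction energies in the gas phase are -68.7 kcal/mol (the trifluoromethyl member) and -62.6 kcal/mol (the 2-thienyl member); the two differ by 6.1 kcal/mol, with the trifluoromethyl member the lower. In a conductor-like polarizable continuum model of toluene the reaction energy of the trifluoromethyl member is -64.6 kcal/mol and that of the 2-thienyl member -58.5 kcal/mol: the trifluoromethyl member is lower in reaction energy by 6.1 kcal/mol. The 2-thienyl member's reaction energy less the trifluoromethyl member's equals the energy of an exchange on paper, in which the 2-thienyl member's reaction runs forwards and the trifluoromethyl member's backwards. As the medium changes, the trifluoromethyl member's reaction energy shifts by +4.1 kcal/mol, the 2-thienyl member's by +4.1 kcal/mol; the difference is +6.1 kcal/mol both times: unchanged to the tenth. In this class, where 263 pairs of 257 reactions are counted, signs aside, the median is 3.1 kcal/mol for a reaction energy's shift and 0.3 kcal/mol for a difference's change, and 0.7 kcal/mol bounds the change in eight pairs out of ten; a lower member is named in the gas phase in 197 pairs; in the conductor-like model of toluene that member stays lower in 191, gives way in none, and the call is too close in 6; this pair was itself counted for the class. Looking ahead to the next pair of this class, estimate the difference in the conductor-like model of toluene by the one in the gas phase; eight times out of ten the two lie within 0.7 kcal/mol; the ranking is kept in 191 of 197 ranked pairs; a difference changes by 0.3 kcal/mol in the median, a reaction energy on its own shifts by 3.1 kcal/mol: at least twice as much; agreement between the two settings is counted; the accuracy of the continuum model is a separate matter. In this pair the difference is the same to the tenth at both settings, within the rule's 0.7 kcal/mol; the trifluoromethyl member stays the lower member, in the gas phase and in the conductor-like model of toluene.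

How often such an estimate holds was counted on some computed cases of the class; for further cases it may hold less often.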